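What could the forecaster see? It had the drawing, `CCC[C:9]#[N+:7][S-:8].CCS[CH:3]=[CH2:4]>>CCC[C:9]1=[N:7][S:8][CH2:4][C@@H:3]1SCC`, with the changing bonds marked, along with the level, the medium and the question. No energy, no length, no charge and no bond order reached it.

The step drawn here, read from left to right, is a 1,3-dipolar cycloaddition of a nitrile sulfide to an alkene.

Partner A is `CCC[C:9]#[N+:7][S-:8]`, which bears N7, S8 and C9, and partner B is `[CH2:4]=[CH:3]SCC`, which bears C3 and C4.

What can be read off the drawing alone? In partner A a propyl chain sits on C9, C9 is joined to N7 by a triple bond, and S8 hangs on N7, with a negative formal charge on S8 and a positive one on N7. In partner B an ethylthio group sits on C3, and C4 is the methylene end of the double bond. Two new bonds are drawn, C9-C3 and S8-C4. In the product, C3-C4 drops to a single bond, and C9-N7 is drawn as a double bond. The drawn product holds a five-membered ring with the ethylthio group on a ring carbon.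

What can be said about the barrier and the saddle point from that much? Up to this point there is only expectation. The forecaster thought the dipole reactive, and it reasoned that counting from the complex would remove part of the cost of bringing the two partners together. The forecaster concluded with a single figure for the barrier. It reasoned that the carbon-carbon bond should be the shorter and stronger of the two new bonds, and it expected the large diffuse orbitals of sulfur to reach across a longer gap. The forecaster expected an early transition state and named a distance for each forming bond.

Each of those claims needs its own test, and geometry comes first. What separates the carbon ends at the saddle point? The optimised structure has a C9-C3 distance of 2.21 Å at the transition state. The forecast of 2.20 Å for C9-C3 was 0.01 Å too short, which counts as a hit. The same structure also has an S8-C4 distance of 2.67 Å. The forecast of 2.60 Å for S8-C4 was 0.07 Å too short, which counts as a hit.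

A distance means little without a yardstick, and the end of the path supplies one, with a C9-C3 distance of 1.53 Å at the product end of the path and an S8-C4 distance of 1.85 Å.

How much bonding has arrived by the saddle point? Here charges are IAO charges and bond orders are Wiberg bond orders in the IAO basis, at B3LYP-D3(BJ)/def2-SVP. The structure carries a C9-C3 bond order of 0.31 at the transition state and an S8-C4 bond order of 0.30. C9-C3 has made 32% of its change in bond order, while S8-C4 has made 30% of its change in bond order. Does that make an early structure or a late one? The blind forecast that the transition state would be early holds: this is an early transition state.

Are the two new bonds matched? C9-C3 and S8-C4 are about equally far along at the transition state, with a synchronicity of 0.98 at the transition state. The motion across the saddle deserves a separate look, and the calculation finds a single imaginary frequency of 394i cm-1. C9-C3 makes up 76% of the stretching of the two forming bonds in the imaginary mode, while S8-C4 makes up 24% of the stretching of the two forming bonds in the imaginary mode. The bonds of the two partners answer in the same structure, with a C9-N7 bond order of 2.17 at the transition state and a C3-C4 bond order of 1.59.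

Where has charge gone by then? The sulfur end opens with a charge of -0.14 e on S8 at the reactant end of the path and arrives at a charge of 0.01 e on S8 at the transition state. The carbon end of the dipole shows a charge of 0.12 e on C9 at the reactant end of the path and a charge of 0.13 e on C9 at the transition state.

Energies remain, and here barriers are counted from the complex of the two partners; unless something else is named they are given in free energy (harmonic, 1 M), in the gas phase, at ωB97X-D/def2-TZVP//B3LYP-D3(BJ)/def2-SVP. What do the frontier orbitals offer? Partner A has the HOMO of partner A at -5.7 eV at B3LYP-D3(BJ)/def2-SVP and the LUMO of partner A at -0.2 eV at B3LYP-D3(BJ)/def2-SVP. Partner B has the HOMO of partner B at -5.8 eV at B3LYP-D3(BJ)/def2-SVP and the LUMO of partner B at 0.2 eV at B3LYP-D3(BJ)/def2-SVP. Which pairing lies closer? The gap from the HOMO of partner A to the LUMO of partner B at B3LYP-D3(BJ)/def2-SVP, 5.9 eV, is larger than the gap from the HOMO of partner B to the LUMO of partner A at B3LYP-D3(BJ)/def2-SVP, 5.6 eV.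

What does it cost to bring each partner into its saddle-point shape? The electronic distortion energy of partner B at B3LYP-D3(BJ)/def2-SVP in the gas phase, 7.1 kcal/mol, is smaller than that of partner A, 17.0 kcal/mol. What pays for that distortion, and what remains? The 17.0 kcal/mol of electronic energy to distort partner A, the 7.1 kcal/mol of electronic energy to distort partner B and the electronic interaction energy of -20.7 kcal/mol between them add up to the barrier of 3.4 kcal/mol in electronic energy above the separated molecules at B3LYP-D3(BJ)/def2-SVP in the gas phase.

How many stages lie on the way? The path has a single stage. At the product end stands a -34.2 kcal/mol reaction energy in free energy (harmonic, 1 M) between the minima at the two ends of the path at ωB97X-D/def2-TZVP//B3LYP-D3(BJ)/def2-SVP in the gas phase.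

One height is still open, and the calculation gives a barrier in free energy (harmonic, 1 M) above the complex of the two partners at ωB97X-D/def2-TZVP//B3LYP-D3(BJ)/def2-SVP in the gas phase that comes to 21.0 kcal/mol. The blind forecast of 15.0 kcal/mol for the barrier in free energy (harmonic, 1 M) above the complex of the two partners at ωB97X-D/def2-TZVP//B3LYP-D3(BJ)/def2-SVP in the gas phase was 6.0 kcal/mol too low.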